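I start with what the forecaster could see. It had the drawn structures, the list of bonds that change, the method and the medium. It had no energy, no length, no bond order from the calculation. I hold myself to the same view for a while.

The reactant is `N[C:1](=[CH2:8])[CH2:6][CH2:7][NH2:4]`. The products are `N[C:1]([CH3:8])=[CH2:6]` and `[NH:4]=[CH2:7]`. I read the changes off the drawing. C8-H4 forms. N4-H4 breaks. C7-C6 breaks. C7-N4 rises to a double bond, C1-C6 rises to a double bond, and C8-C1 drops to a single bond. I count the atoms involved: C8, C1, C6, C7, N4, H4. Six atoms, so the reacting atoms close a ring of six. One molecule goes in, two come out.

Now the forecaster's reasoning. The forecaster pictured the electrons moving round that ring in one cyclic shift. It reasoned that the amino group on C1 should make C8 a willing taker of the hydrogen. It reasoned that the lone pair on N4 would feed the growing double bond to C7 and steady C7 as the chain bond stretched. The forecaster held that both effects should ease the climb compared with a pure hydrocarbon case. The forecaster argued that a carbon-carbon bond and a bond from nitrogen to hydrogen would still both have to be opened at one saddle point, so it expected the climb to stay costly. On the place of the saddle point, the forecaster thought the cyclic shift should keep it near the middle of the path. From that, it expected a stretched chain bond and a new bond to hydrogen about midway in its making.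

I commit to that as the expectation and move to the calculation.

Geometry comes up next. The reactant end of the path has a C7-C6 distance of 1.55 Å at the reactant end of the path and an N4-H4 distance of 1.02 Å. The calculation gives lengths of 1.30 Å for C8-H4 and 1.44 Å for N4-H4 and 2.00 Å for C7-C6 at the transition state. The vibration at that point is a single imaginary frequency of 1092i cm-1. I ask what moves in it. The calculation answers that of the stretching of the three forming and breaking bonds in the imaginary mode, N4-H4 makes up 54%, and that of the stretching of the three forming and breaking bonds in the imaginary mode, C8-H4 makes up 44%.

How far have the bonds changed? A convention is needed here: by bond order is meant the Wiberg bond order in the IAO basis, by charge the IAO charge. The calculation finds that the three forming and breaking bonds have made 54% of their change in bond order on average at the transition state. On the shape of the path, the path has a single stage, and along the path C8-H4 and C7-C6 change together.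

Now the energy. The convention is this: what follows is electronic energy at B3LYP-D3(BJ)/def2-SVP in the gas phase wherever nothing else is named, with each barrier counted from the minimum at the reactant end of the path. The calculation gives a barrier of 40.9 kcal/mol in electronic energy above the minimum at the reactant end of the path at B3LYP-D3(BJ)/def2-SVP in the gas phase. Across the whole step it gives a reaction energy of 15.6 kcal/mol in electronic energy between the minima at the two ends of the path at B3LYP-D3(BJ)/def2-SVP in the gas phase.

Now I go guess by guess. On the climb, the blind forecast of 40.0 kcal/mol for the barrier in electronic energy above the minimum at the reactant end of the path at B3LYP-D3(BJ)/def2-SVP in the gas phase came out 0.9 kcal/mol too low, which counts as a hit. On the new bond to hydrogen, the blind forecast of 1.42 Å for C8-H4 at the transition state came out 0.12 Å too long, which counts as a hit. On the chain bond, the forecast of 2.08 Å for C7-C6 came out 0.08 Å too long, which counts as a hit. On where the saddle point lies, the blind forecast that the transition state would be central holds: the saddle point is central.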